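Start with what the drawings settle. In `COC(OC)[C:3](=[C:10]=[O:8])[C:2](C)=[O:9]` and `C[C:2](=[O:9])[C:3](=[C:10]=[O:8])CC(C)C` the atom C3 holds the ketene carbon C10 and the acetyl carbon C2, and its remaining substituent is the one thing that differs: a dimethoxymethyl group in the one, an isobutyl group in the other. The partner in both is propyne, `C#CC`. The labelled reaction of the dimethoxymethyl member, `COC(OC)[C:3](=[C:10]=[O:8])[C:2](C)=[O:9].C[C:1]#[CH:5]>>COC(OC)[c:3]1[c:10](=[O:8])[c:1](C)[cH:5][o:9][c:2]1C`, lays out the atoms involved. The bonds O9-C5 and C10-C1 form. C3 itself gains no new bond, yet it stands next to C10, one end of a forming bond, and next to C2, which carries O9.

What has to be known? Does the group on C3 show up in the barrier at all? Does it touch one new bond and leave the other alone? Does it alter where the step ends?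

Energies need a stated footing: barriers are counted from the separated molecules; unless something else is named they are given in electronic energy, in the gas phase, at ωB97M-V/def2-TZVP//B3LYP-D3(BJ)/def2-SVP. How high is each barrier? In the calculation, from the dimethoxymethyl member to the isobutyl member the barrier in electronic energy above the separated molecules at ωB97M-V/def2-TZVP//B3LYP-D3(BJ)/def2-SVP in the gas phase goes up by 1.2 kcal/mol, from 25.5 kcal/mol to 26.7 kcal/mol.

A barrier alone names no bond. The transition states come next, and a claim about them needs a measure. For how far each bond has come, the bond orders are of Wiberg's kind, in the IAO basis, at B3LYP-D3(BJ)/def2-SVP.

C10 is bonded directly to C3, and O9 sits on C2. Does either new bond differ between the members? Across the pair, the two members are about the same in the mean share of their change in bond order that the two forming bonds have made, the share of its change in bond order that O9-C5 has made, the share of its change in bond order that C10-C1 has made and the synchronicity, all at the transition state.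

Which new bond has come further within a single transition state? Looking at the dimethoxymethyl member, at the transition state of the dimethoxymethyl member, O9-C5 is less advanced than C10-C1. And where on the path does the saddle point stand? The transition state is early in both members.

Where does the step end? The drawn product in both is a six-membered ring holding one oxygen, with the varied group still in place. The reaction energy in electronic energy between the separate, relaxed molecules of the two sides at ωB97M-V/def2-TZVP//B3LYP-D3(BJ)/def2-SVP in the gas phase for the dimethoxymethyl member, -57.5 kcal/mol, and that for the isobutyl member, -57.7 kcal/mol, are about the same.

One check remains. Does the difference between the members hang on the method? The barrier in electronic energy above the separated molecules at B3LYP-D3(BJ)/def2-SVP in the gas phase for the dimethoxymethyl member, 17.9 kcal/mol, is lower than that for the isobutyl member, 20.0 kcal/mol.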